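The ring of atoms in which the bonds change has to be read from the reaction as drawn: `Br[c:8]1o[cH:1][cH:7][cH:4]1.FC(F)[CH:6]=[O:9]>>FC(F)[C@@H:6]1[C@:8]2(Br)O[C@@H:1]([CH:7]=[CH:4]2)[O:9]1`. The step drawn here, read from left to right, is a hetero-Diels-Alder reaction of a diene with a heterodienophile. At the saddle point the reacting atoms form a ring of six atoms, C8, C4, C7, C1, O9 and C6, and the shape there is exo.

What has to be known about these atoms? C8 carries the bromine and stands next to the ring oxygen, as does C1 on the other side. C6 carries the difluoromethyl group and is double-bonded to O9. Two bonds form: C8-C6 and C1-O9. C6-O9 drops to a single bond. C8-C4 and C7-C1 each drop to a single bond, and C4-C7 rises to a double bond.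

Where was this geometry found? The saddle point and the minima on both sides were optimised at B3LYP-D3(BJ)/def2-SVP in the gas phase. Every other level here is a single point on those geometries. That leaves open questions. How high is the barrier at each level, what sign does the reaction energy take, and by how much does each barrier differ from that of the geometry's own level?

Energies are given in electronic energy at B3LYP-D3(BJ)/def2-SVP in the gas phase and a barrier is counted from the separated molecules, unless something else is named. The calculation gives a barrier of 18.3 kcal/mol at B3LYP-D3(BJ)/def2-SVP in the gas phase, in electronic energy, above the separated molecules. For the reaction itself it has a reaction energy of -1.1 kcal/mol at B3LYP-D3(BJ)/def2-SVP in the gas phase, in electronic energy, between the separate, relaxed molecules of the two sides.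

What does B3LYP/def2-SVP give? On those geometries the step has a barrier of 25.4 kcal/mol at B3LYP/def2-SVP//B3LYP-D3(BJ)/def2-SVP in the gas phase, in electronic energy, above the separated molecules. The reaction comes out with a reaction energy of 6.0 kcal/mol at B3LYP/def2-SVP//B3LYP-D3(BJ)/def2-SVP in the gas phase, in electronic energy, between the separate, relaxed molecules of the two sides. And the shift? From B3LYP-D3(BJ)/def2-SVP to B3LYP/def2-SVP//B3LYP-D3(BJ)/def2-SVP the barrier, counted from the separated molecules, rises by 7.1 kcal/mol; both barriers are in electronic energy in the gas phase.

Now another basis set, in B3LYP/6-31G(d). Here the step has a barrier of 24.0 kcal/mol at B3LYP/6-31G(d)//B3LYP-D3(BJ)/def2-SVP in the gas phase, in electronic energy, above the separated molecules. Its reaction side stands at a reaction energy of 3.6 kcal/mol at B3LYP/6-31G(d)//B3LYP-D3(BJ)/def2-SVP in the gas phase, in electronic energy, between the separate, relaxed molecules of the two sides. How large is the shift here? From B3LYP-D3(BJ)/def2-SVP to B3LYP/6-31G(d)//B3LYP-D3(BJ)/def2-SVP the barrier, counted from the separated molecules, rises by 5.7 kcal/mol; both barriers are in electronic energy in the gas phase.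

Next comes PBE0-D3(BJ)/def2-SVP. The step shows a barrier of 15.0 kcal/mol at PBE0-D3(BJ)/def2-SVP//B3LYP-D3(BJ)/def2-SVP in the gas phase, in electronic energy, above the separated molecules. For the reaction there is a reaction energy of -8.7 kcal/mol at PBE0-D3(BJ)/def2-SVP//B3LYP-D3(BJ)/def2-SVP in the gas phase, in electronic energy, between the separate, relaxed molecules of the two sides. In which direction is this shift? From B3LYP-D3(BJ)/def2-SVP to PBE0-D3(BJ)/def2-SVP//B3LYP-D3(BJ)/def2-SVP the barrier, counted from the separated molecules, falls by 3.3 kcal/mol; both barriers are in electronic energy in the gas phase.

Two levels remain. What of M06-2X/def2-TZVP? On the same geometries the step has a barrier of 21.5 kcal/mol at M06-2X/def2-TZVP//B3LYP-D3(BJ)/def2-SVP in the gas phase, in electronic energy, above the separated molecules. The reaction has a reaction energy of -3.4 kcal/mol at M06-2X/def2-TZVP//B3LYP-D3(BJ)/def2-SVP in the gas phase, in electronic energy, between the separate, relaxed molecules of the two sides. From B3LYP-D3(BJ)/def2-SVP to M06-2X/def2-TZVP//B3LYP-D3(BJ)/def2-SVP the barrier, counted from the separated molecules, rises by 3.2 kcal/mol; both barriers are in electronic energy in the gas phase.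

And ωB97M-V/def2-TZVP? The computed step has a barrier of 20.6 kcal/mol at ωB97M-V/def2-TZVP//B3LYP-D3(BJ)/def2-SVP in the gas phase, in electronic energy, above the separated molecules. Beside it stands a reaction energy of -4.8 kcal/mol at ωB97M-V/def2-TZVP//B3LYP-D3(BJ)/def2-SVP in the gas phase, in electronic energy, between the separate, relaxed molecules of the two sides. From B3LYP-D3(BJ)/def2-SVP to ωB97M-V/def2-TZVP//B3LYP-D3(BJ)/def2-SVP the barrier, counted from the separated molecules, rises by 2.3 kcal/mol; both barriers are in electronic energy in the gas phase.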